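In `C/[CH:3]=[C:1](\C(F)(F)F)[O:9][B:6](C)C.[CH2:2]=[O:4]>>C[C@@H:3]([C:1](C(F)(F)F)=[O:9])[CH2:2][O:4][B:6](C)C`, a trifluoromethyl group sits on C1 and a methyl group on C3, the two carbons of the enolate's double bond, while B6 carries two methyl groups and is bound to O9. The left side holds two molecules, the boron enolate `C/[CH:3]=[C:1](/[O:9][B:6](C)C)C(F)(F)F` and the aldehyde `[CH2:2]=[O:4]`, whose C2 bears two hydrogens and is double-bonded to O4. The right side holds one molecule, `C[B:6](C)[O:4][CH2:2][C@@H:3](C)[C:1](=[O:9])C(F)(F)F`. The step drawn here, read from left to right, is an aldol addition of a boron enolate to an aldehyde over a ring of six in which boron passes from the enolate's oxygen to the aldehyde's. The ring in question runs from C3 through C1, O9, B6, O4 and C2 back to C3. On the product side two bonds are new: C3-C2 forms between the enolate's carbon and the aldehyde's carbon, and B6-O4 forms between boron and the aldehyde's oxygen. One bond is gone: O9-B6 breaks. The double bonds of the drawing change places as well: C3-C1 drops to a single bond, O4-C2 drops to a single bond, and C1-O9 rises to a double bond. C1 ends as the carbonyl carbon of a ketone, and C3 is a stereocentre in the product, drawn in one configuration. In this class two molecules become one; a single level serves throughout, B3LYP-D3(BJ)/def2-SVP in the gas phase, for geometries and harmonic frequencies too; both reaction energies are taken between the separate, relaxed molecules of the two sides, the reactant side's energy being taken off the product side's. This step's reaction energy: -31.9 kcal/mol in electronic energy, -27.0 kcal/mol with zero-point energy; the correction is +4.9 kcal/mol. Zero-point energy is what vibrations hold even at absolute zero; where two molecules join, part of their translation and rotation turns into new vibrations, which add to the product side's zero-point energy. Over all 22,029 computed steps in which two molecules become one, whatever their class, none larger than 28 non-hydrogen atoms, +4.5 kcal/mol is the median correction, and from +3.4 kcal/mol to +5.6 kcal/mol lie four in five; so a step of no known class is estimated by its electronic reaction energy plus 4.5 kcal/mol, with 1.1 kcal/mol as the margin. That count is mostly of cycloadditions, though, and a whole class of any kind can lie outside its margin. Narrowed to this class (54 counted steps) the median correction is +4.2 kcal/mol and four in five fall between +3.5 kcal/mol and +4.8 kcal/mol; this step's own correction lies over that range. The class's rule gives a further step's reaction energy with zero-point energy as its electronic reaction energy plus 4.2 kcal/mol, give or take 0.7 kcal/mol, as far as that range reaches from the median; what the margin covers is the correction's spread, not the error of a reaction energy. This step by the coarser rule: -27.4 kcal/mol, against -27.0 kcal/mol from the calculation, a gap of 0.4 kcal/mol, inside that rule's margin of 1.1 kcal/mol. With the class's median instead, -31.9 kcal/mol plus 4.2 kcal/mol makes -27.7 kcal/mol, 0.7 kcal/mol away from the computed -27.0 kcal/mol, inside the class's margin of 0.7 kcal/mol; here the coarser rule comes nearer; a step beyond the end of the class's range that lies nearer the median can still lie inside the class's margin, which is that range's longer side.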